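`C[N+:4](=[CH2:3])[N-:7]C(=O)C(F)(F)F.Clc1ccc([C:1]#[CH:6])cc1>>C[N:4]1[CH2:3][C:1](c2ccc(Cl)cc2)=[CH:6][N:7]1C(=O)C(F)(F)F`

`C[N+:4](=[CH2:3])[N-:7]C(=O)C(F)(F)F.N#CC[C:1]#[CH:6]>>C[N:4]1[CH2:3][C:1](CC#N)=[CH:6][N:7]1C(=O)C(F)(F)F`

Read from left to right, both reactions drawn here are of one class: each is a 1,3-dipolar cycloaddition of an azomethine imine to an alkyne.

The single change between the two structures sits on C1 of the alkyne: the 4-chlorophenyl member has a 4-chlorophenyl group there, and the cyanomethyl member has a cyanomethyl group. In the 4-chlorophenyl member, a benzene ring is bonded straight to C1 and has chlorine at the para position. In the cyanomethyl member, a methylene carbon is bonded to C1 and carries a cyano group. The other alkyne carbon, C6, bears a hydrogen in both, so each alkyne is terminal.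

The partner is the same azomethine imine in both members. Its N4 carries a methyl group and a formal positive charge, and is double-bonded to the methylene carbon C3. N7, bonded to N4, carries a formal negative charge and a trifluoroacetyl group.

In both members, two new bonds form: C3-C1 and N7-C6. C3-N4 drops to a single bond, and the C1-C6 triple bond drops to a double bond. The nitrogen-nitrogen bond stays in place, and no atom leaves. C1 gains a bond, and the changed group sits directly on it.

Each product is a neutral compound with a five-membered ring of three carbons and two adjacent nitrogens. Around that ring the atoms run N4, C3, C1, C6, N7, and the ring double bond is C1-C6. N4 keeps its methyl group, N7 its trifluoroacetyl group, and C1 the group that differs between the members.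

The zero of both barriers is the separated molecules; the numbers compared are electronic energies at B3LYP-D3(BJ)/def2-SVP; the geometries come from the gas phase for both media; which barrier is the lower is said only for gaps over 1.0 kcal/mol.

In the gas phase the barrier is 7.7 kcal/mol for the 4-chlorophenyl member and 5.4 kcal/mol for the cyanomethyl member: the cyanomethyl member has the lower barrier, by 2.3 kcal/mol.

In a conductor-like polarizable continuum model of toluene the calculation gives 9.9 kcal/mol for the 4-chlorophenyl member and 8.2 kcal/mol for the cyanomethyl member, a gap of 1.7 kcal/mol with the cyanomethyl member as the lower.

Set against the gas phase, the conductor-like model of toluene moves the 4-chlorophenyl member's barrier by +2.2 kcal/mol and the cyanomethyl member's by +2.8 kcal/mol; the cyanomethyl member's barrier less the 4-chlorophenyl member's makes a gap of -2.3 kcal/mol before the change and of -1.7 kcal/mol after, a move of 0.6 kcal/mol.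

With 150 pairs of 171 reactions of this class counted, the median size of a barrier's move is 1.8 kcal/mol, that of a gap's move 0.3 kcal/mol; 0.7 kcal/mol or less is the move of eight gaps in ten; of the 104 pairs with a called gap in the gas phase the order is the same in the conductor-like model of toluene for 92, the other way round for none and too close to call for 12; this pair is one of those counted.

When a further pair of the class is taken up, the estimate of the gap in the conductor-like model of toluene is the gap in the gas phase, to within 0.7 kcal/mol in eight cases of ten; the barriers themselves move at least twice as far: 1.8 kcal/mol in the median against 0.3 kcal/mol; what is counted is what the change of medium does to a pair's gap, not the error of the continuum model.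

Worked on this pair: a move of 0.6 kcal/mol, within the allowance of 0.7 kcal/mol; the cyanomethyl member has the lower barrier in the gas phase and in the conductor-like model of toluene alike: the order holds.

How often such an estimate holds was counted on some computed cases of the class; for further cases it may hold less often.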